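`CO[C:7]1=[CH:9][C:5](=O)[C@H:1]1C(F)F`

The reactant is a four-membered ring of four carbons, C1, C5, C7 and C9. C1 carries one hydrogen and the difluoromethyl group and is a stereocentre. C5 is the carbonyl carbon, bonded to C1 and C9. C7 carries the methoxy group and is joined to C9 by the ring's double bond; C9 carries one hydrogen. The difluoromethyl group thus stands on one end of the C5-C1 bond and the carbonyl oxygen on the other, while the methoxy group stands on C7, the ring neighbour of C1.

The reaction as drawn is `CO[C:7]1=[CH:9][C:5](=O)[C@H:1]1C(F)F>>CO/[C:7]([CH:9]=[C:5]=O)=[CH:1]\C(F)F`. As drawn, from left to right, this step is an electrocyclic ring opening of a cyclobutenone to a vinylketene.

Setting the two sides against each other gives the list of changes. C5-C1 breaks, and with it the ring is lost. C5-C9 rises to a double bond, so C5 bears two double bonds in the product, one to oxygen and one to C9. C7-C1 rises to a double bond, and C9-C7 drops to a single bond. One bond breaks, then, and three change their order. C1, the stereocentre of the reactant, is a carbon of a double bond in the product, with the methoxy group on its partner C7.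

Four bond changes under one drawn arrow leave several things open. How high is the barrier on the way from the ring to the open chain? Where along the path does the transition state lie? Is there an intermediate between the two ends? And how does the product end stand in energy against the reactant end?

Unless something else is named, an energy here is an electronic energy at B3LYP-D3(BJ)/def2-SVP in the gas phase, and a barrier is counted from the minimum at the reactant end of the path. Bond orders are Wiberg bond orders in the IAO basis and charges are IAO charges. The bond to watch along the path is C5-C1, the one that breaks, through its length and its bond order.

On the climb, the atoms to look at are C1 and C5, the two ends of that bond. 27% into the stretch of the path in which the bonds change, the electronic energy at B3LYP-D3(BJ)/def2-SVP in the gas phase stands at 14.7 kcal/mol above the minimum at the reactant end of the path; C5-C1 is 1.80 Å long (bond order 0.74).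

The next place to look at is the top of the climb. The transition state comes at 61% of the stretch of the path in which the bonds change. Judged by how far the bond changes have come, the transition state is central. The climb to this saddle point comes out as a barrier in electronic energy above the minimum at the reactant end of the path at B3LYP-D3(BJ)/def2-SVP in the gas phase that comes to 22.4 kcal/mol. The same transition state carries a barrier in electronic energy above the minimum at the reactant end of the path at ωB97M-V/def2-TZVP//B3LYP-D3(BJ)/def2-SVP in the gas phase that comes to 25.1 kcal/mol.

Does the path hold a minimum of its own between the two ends? The path runs in one stage.

Beyond the saddle point, the distance between C1 and C5 is again what there is to look at, together with the bond order that remains between them. 75% into the stretch of the path in which the bonds change, the electronic energy at B3LYP-D3(BJ)/def2-SVP in the gas phase stands at 20.5 kcal/mol above the minimum at the reactant end of the path; C5-C1 is 2.30 Å long (bond order 0.22). The point at 75% of that stretch is not the path's end: its energy stands 16.1 kcal/mol above the minimum at the product end of the path. The step carries a 4.4 kcal/mol reaction energy in electronic energy between the minima at the two ends of the path at B3LYP-D3(BJ)/def2-SVP in the gas phase.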